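Two molecules meet here, and the groups at their reacting atoms can be read straight off the drawing: `c1ccc([C:5]([CH:7]=[C:6]=[O:2])=[O:4])cc1.FC(F)(F)[C:10](C(F)(F)F)=[O:3]>>FC(F)(F)[C:10]1(C(F)(F)F)[O:4][C:5](c2ccccc2)=[CH:7][C:6](=[O:2])[O:3]1`. As drawn, from left to right, this step is a [4+2] cycloaddition of an alpha-oxoketene with a carbonyl compound to a 1,3-dioxin-4-one.

In the alpha-oxoketene `c1ccc([C:5]([CH:7]=[C:6]=[O:2])=[O:4])cc1` a phenyl ring sits on C5, and C5 also carries a ketone oxygen, O4. Next along the chain comes C7, which bears one hydrogen and is double-bonded to C6, the ketene carbon, and C6 ends in O2. The atoms that react on this molecule are O4 and C6, the two ends of the four-atom chain O4, C5, C7, C6. The other molecule, `FC(F)(F)[C:10](C(F)(F)F)=[O:3]`, is a ketone. Its carbonyl carbon C10 bears two trifluoromethyl groups, and its oxygen is O3.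

Two bonds form. O4-C10 forms between the ketone oxygen of the oxoketene and the carbonyl carbon of its partner, and C6-O3 forms between the ketene carbon and the partner's oxygen. Along the chain, O4-C5 drops to a single bond, C5-C7 rises to a double bond, and C7-C6 drops to a single bond. On the partner, C10-O3 drops to a single bond. The product `FC(F)(F)[C:10]1(C(F)(F)F)[O:4][C:5](c2ccccc2)=[CH:7][C:6](=[O:2])[O:3]1` has a new six-membered ring made of O4, C5, C7, C6, O3 and C10. C10 now bears two ring oxygens beside its two trifluoromethyl groups, and C6 bears the ring oxygen O3 beside its carbonyl oxygen O2.

Geometries from B3LYP-D3(BJ)/def2-SVP; on them electronic energies in the gas phase, barriers from the complex of the two partners. The two molecules first bind to a complex that lies 5.5 kcal/mol below them at B3LYP/def2-SVP; the saddle point lies above that complex and 0.9 kcal/mol below the separated molecules: hence the barriers here count from the complex. The depth of the complex is no sharp number here: in a double-zeta basis close partners borrow each other's basis functions, and that lowers both the complex and the transition state by a few kcal/mol against the separated molecules. The barrier of this step: 4.6 kcal/mol at B3LYP/def2-SVP; 4.4 kcal/mol at B3LYP-D3(BJ)/def2-SVP; the move, -0.2 kcal/mol. Over 248 steps of the class, computed alike, that change has a median of -0.7 kcal/mol; its middle eight tenths run from -1.7 kcal/mol to +1.4 kcal/mol: this step lies inside that span. Add the class's median to a barrier at B3LYP/def2-SVP: in eight of ten or more of these steps the sum lay within 2.1 kcal/mol of the barrier at B3LYP-D3(BJ)/def2-SVP; on a next step of the class allow for as much. For this step the sum is 3.9 kcal/mol and the barrier at B3LYP-D3(BJ)/def2-SVP 4.4 kcal/mol: 0.5 kcal/mol apart, within the allowance; with nothing added the two barriers lie 0.2 kcal/mol apart; this step is one of the 248 steps counted.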